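What happens when these two molecules meet, `COC(=O)[c:9]1o[cH:2][cH:7][cH:8]1.Clc1ccccc1[CH:4]=[O:5]>>COC(=O)[C@@:9]12O[C@@H:2]([CH:7]=[CH:8]1)[C@H:4](c1ccccc1Cl)[O:5]2`, and how high is the climb?

The forecaster thought that both molecules would be poor for their roles. Let us see what lay behind that thought, and read the drawing slowly before any number comes in.

The step drawn here, read from left to right, is a hetero-Diels-Alder reaction of a diene with a heterodienophile.

Partner A is `COC(=O)[c:9]1[cH:8][cH:7][cH:2]o1`, which bears C2, C7, C8 and C9, and partner B is `[O:5]=[CH:4]c1ccccc1Cl`, which bears C4 and O5.

Look at partner A. Its ring has five atoms, C2 and C9 are the two carbons joined to the ring oxygen, and the ester group stands on C9. In partner B, C4 is the aldehyde carbon and O5 is its oxygen. Two bonds form: C2-C4 and C9-O5. In the drawn product, C7-C8 rises to a double bond. C2-C7 drops to a single bond, C8-C9 drops to a single bond, and C4-O5 drops to a single bond.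

Now follow the forecaster through the cost of this change. It reasoned that the ring of partner A would have to surrender the special stabilisation of that ring. It also reasoned that the ester group on C9 would draw electron density out of the ring. The forecaster argued that partner B would be reluctant with no acid to polarise its carbonyl. It assumed that the loss of translational and rotational freedom would add to the bill. The forecaster concluded that these costs would together set the barrier.

Then came the two new bonds. The forecaster reasoned that C2 would be the more nucleophilic end of the ring and that C4 would be the electrophilic end of the carbonyl. It expected C2-C4 to lead and to be clearly shortened at the transition state. It expected C9-O5 to stay the longer contact because the ester group would shield and deactivate C9. Last came the position of the transition state along the path. The forecaster reasoned that the adduct would lie level with the two molecules or uphill of them, and it concluded that the transition state would be late.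

Now we can open the calculation. The reacting atoms form a ring of six atoms at the transition state, on the exo path. This saddle point has a single imaginary frequency of 516i cm-1.

Take the new carbon-carbon bond to begin with. The optimised structure has C2-C4 at 1.84 Å at the transition state. The forecast of 2.02 Å for C2-C4 came out 0.18 Å too long.

Now turn to the new carbon-oxygen bond. Here the saddle point shows C9-O5 at 1.94 Å. The forecast of 2.40 Å for C9-O5 came out 0.46 Å too long.

How far have these bonds come? Bond orders are Wiberg bond orders in the IAO basis and charges are IAO charges, at B3LYP-D3(BJ)/def2-SVP. The two contacts carry a bond order of 0.62 for C2-C4 at the transition state and a bond order of 0.41 for C9-O5. C2-C4 has covered 67% of the way to its product bond order, and C9-O5 has covered 45% of the way to its product bond order. The two forming bonds have made 56% of their change in bond order on average. The blind forecast that the transition state would be late does not hold: this is a central transition state. At the transition state, C2-C4 is further along than C9-O5, and along the path the bonds change in one stage.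

You may also ask which way the charge moves. Partner A has given up 0.30 e of charge at the transition state, and partner B has taken up 0.30 e of charge at the transition state. Among the frontier orbitals, the gap from the HOMO of partner B to the LUMO of partner A at B3LYP-D3(BJ)/def2-SVP, 5.9 eV, is larger than the gap from the HOMO of partner A to the LUMO of partner B at B3LYP-D3(BJ)/def2-SVP, 4.6 eV.

That leaves your question about the climb, so let us settle the terms. What follows is free energy (low modes after Grimme, 1 atm) at ωB97M-V/def2-TZVP on geometries from B3LYP-D3(BJ)/def2-SVP in the gas phase, with each barrier counted from the separated molecules, wherever nothing else is named.

Start with what each partner pays and what the contact gives back. The 33.4 kcal/mol of electronic energy to distort partner A, the 21.2 kcal/mol of electronic energy to distort partner B and the electronic interaction energy of -29.7 kcal/mol between them add up to the barrier of 24.9 kcal/mol in electronic energy above the separated molecules at B3LYP-D3(BJ)/def2-SVP in the gas phase.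

Finally, here is the climb in free energy: with the saddle point and the minima on both sides kept as optimised at B3LYP-D3(BJ)/def2-SVP, the barrier in free energy (low modes after Grimme, 1 atm) above the separated molecules in the gas phase comes to 41.0 kcal/mol at B3LYP-D3(BJ)/def2-SVP, 49.2 kcal/mol at B3LYP/6-31G(d), 40.2 kcal/mol at B3LYP-D3(BJ)/6-31G(d), 45.1 kcal/mol at ωB97X-D/def2-TZVP and 40.8 kcal/mol at ωB97M-V/def2-TZVP. The blind forecast of 34.0 kcal/mol for the barrier in free energy (low modes after Grimme, 1 atm) above the separated molecules at ωB97M-V/def2-TZVP//B3LYP-D3(BJ)/def2-SVP in the gas phase came out 6.8 kcal/mol too low.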